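The step as drawn is `COC(=O)C[C@@H:3]1[CH:7]=[CH:5][CH:8]=[CH:6]1>>COC(=O)C[C:3]1=[CH:7][CH:5]=[CH:8][CH2:6]1`. I start with what hangs on the ring. C3 is the one ring carbon with four single bonds: it carries H3 and a side chain, a methylene group that ends in the ester group. C6 stands on one side of C3 and C7 on the other. Each of those two has one hydrogen of its own and a ring double bond, C6 to C8 and C7 to C5. C5 and C8 complete the ring, each with one hydrogen, and a single bond joins them. The ring has five members and two double bonds, and the ester group stands one methylene away from it.

Now the right-hand side. The side chain is still on C3, but the former H3 is now on C6, which has become the methylene carbon of the ring. C3 carries no hydrogen any more, and its side chain now sits on a carbon of a double bond. Reactant and product have the same atoms, so they are isomers, and neither bears a formal charge.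

Bond by bond, H3-C3 breaks and H3-C6 forms in the same step. Around the ring, C3-C7 rises to a double bond, C7-C5 drops to a single bond, C5-C8 rises to a double bond and C8-C6 drops to a single bond. No carbon-carbon bond forms or breaks, and the ester group keeps every bond it has. C7, C5 and C8 each keep their one hydrogen throughout. How high is the barrier for carrying H3 across from C3 to C6?

No structure was relaxed in a solvent: each number there rests on single points at the gas-phase geometries and is set against the gas phase; energies are electronic, at B3LYP-D3(BJ)/def2-SVP, the barrier counted from the minimum at the reactant end of the path; 0.5 kcal/mol or less counts as about the same. The calculation finds a barrier of 24.2 kcal/mol in the gas phase for this step. In the conductor-like model acetonitrile lowers the barrier by 0.5 kcal/mol and toluene lowers it by 0.3 kcal/mol: both count as about the same as in the gas phase. In SMD acetonitrile lowers the barrier by 1.1 kcal/mol and toluene lowers it by 0.6 kcal/mol. For acetonitrile SMD leaves the barrier 0.6 kcal/mol below the conductor-like model's, the larger of the two gaps between the models. Charges are IAO charges. The named atoms are the ring carbons C3, C5, C6, C7 and C8 and the hydrogen H3, and at them H3-C3 breaks, H3-C6 forms, C3-C7 rises to a double bond, C5-C8 rises to a double bond, C7-C5 drops to a single bond and C8-C6 drops to a single bond. The named atoms bear 0.23 e more charge, whatever its sign, at the transition state than at the reactant end of the path. Take 100 steps computed alike whose named atoms bear over 0.10 e more charge, signs aside, at the transition state: acetonitrile in the conductor-like model lowers the barrier in 64 of them, leaves it about the same in 20 and raises it in 16; this step is among the 20 with about the same barrier; in SMD acetonitrile lowers this step's barrier.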